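Which bonds have to be made and broken in `O=[C:8]=[CH2:1].C[Si](C)(C)[CH:2]=[C:4]=O>>C[Si](C)(C)[C@@H:2]1[C:8](=O)[CH2:1][C:4]1=O`, and what does each reacting atom carry?

The step drawn here, read from left to right, is a [2+2] cycloaddition of two ketenes to a cyclobutane-1,3-dione.

Start with the bonds to be made: C1-C4 forms, and C8-C2 forms. Nothing is cut outright. The other two changes are changes of bond order: C1-C8 drops to a single bond, and C2-C4 drops to a single bond.

Now look at the molecules that carry these atoms. `[CH2:1]=[C:8]=O` is ketene itself, a chain of two carbons and one oxygen. C1 is its methylene end, with two hydrogens, and is double-bonded to C8. C8 bears no hydrogen and is also double-bonded to its oxygen. `C[Si](C)(C)[CH:2]=[C:4]=O` is a ketene with a trimethylsilyl group, a silicon atom with three methyl groups. C2 bears one hydrogen and that group, and is double-bonded to C4. C4 bears no hydrogen and is also double-bonded to its oxygen.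

The two new bonds run crosswise between the molecules. C1, the methylene end of one molecule, joins C4, the oxygen-bearing carbon of the other. C8, the oxygen-bearing carbon of the one, joins C2, the silyl-bearing carbon of the other. The two carbon-oxygen double bonds stay as drawn.

The product has a new four-membered ring of carbon atoms that runs C1, C4, C2, C8 and back to C1. C1 is now a ring methylene, C4 and C8 are ring ketone carbons, and C2 bears its hydrogen and the trimethylsilyl group.

Both barriers count from the separated molecules, at B3LYP-D3(BJ)/def2-SVP in the gas phase, with geometries and harmonic frequencies of that level; in this class two molecules meet at the saddle point. Added here is the change in zero-point energy, the energy that a molecule's vibrations keep even at absolute zero. 22.2 kcal/mol in electronic energy, 24.1 kcal/mol with zero-point energy: a correction of +1.9 kcal/mol. In the 99 reactions counted for this class the median correction is +1.2 kcal/mol, four in five from +0.7 kcal/mol to +1.7 kcal/mol. Among these reactions a correction of +1.2 kcal/mol brought the electronic barrier to the one with zero-point energy, within a margin of 0.5 kcal/mol, in at least four cases in five. For this reaction the sum is 23.4 kcal/mol, the computed barrier 24.1 kcal/mol: a gap of 0.7 kcal/mol, outside the margin.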